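Student: Which atoms join when these two molecules meet, and what does the calculation say about this step?

Tutor: Let us begin with what sits on the reacting atoms, reading it off the drawing: `O=C[C:5]([CH:7]=[CH2:8])=[CH2:6].C[C:2](c1ccco1)=[S:4]>>C[C@:2]1(c2ccco2)[CH2:6][C:5](C=O)=[CH:7][CH2:8][S:4]1`. The step drawn here, read from left to right, is a hetero-Diels-Alder reaction of a diene with a thiocarbonyl compound. The diene is `[CH2:8]=[CH:7][C:5](=[CH2:6])C=O`, a chain running C6, C5, C7, C8. Its two ends, C6 and C8, are methylene carbons, and C7 carries one hydrogen. The formyl group stands on C5, next to the end C6. The thiocarbonyl compound is `C[C:2](=[S:4])c1ccco1`. Its carbon C2 bears a methyl group and a furan ring, attached through the ring carbon beside the ring oxygen, and C2 is double-bonded to the sulfur S4. The product is `C[C@:2]1(c2ccco2)[CH2:6][C:5](C=O)=[CH:7][CH2:8][S:4]1`, with a six-membered ring containing one sulfur atom. Two bonds are new on that side: C6-C2 forms between the diene end beside the formyl group and the thiocarbonyl carbon, and C8-S4 forms between the other diene end and the sulfur. C2-S4 drops to a single bond. C6-C5 and C7-C8 each drop to a single bond, and C5-C7 rises to a double bond, which places the ring's carbon-carbon double bond at the carbon bearing the formyl group. C2 now carries its methyl group, the furan ring, C6 and S4, and the drawing gives it a defined configuration.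

The geometries come from B3LYP-D3(BJ)/def2-SVP and stay the same at both levels; the comparison is of electronic energies in the gas phase; each reaction energy is taken between the separate, relaxed molecules of the two sides. For this step the calculation gives a reaction energy of -38.6 kcal/mol at M06-2X/def2-TZVP and of -41.4 kcal/mol at ωB97M-V/def2-TZVP: the reaction energy shifts by -2.8 kcal/mol. In this class, with 160 steps counted, shifts run from -4.3 kcal/mol to -1.4 kcal/mol in eight cases of ten, with a median of -2.8 kcal/mol; among those counted, this step lies inside that span. As to a further step of the class, take 2.8 kcal/mol off its reaction energy at M06-2X/def2-TZVP to estimate the one at ωB97M-V/def2-TZVP, with a margin of 1.5 kcal/mol (how far that span reaches from its median); what the margin covers is the shift's spread among the counted steps, not the error of either level; the margin, 1.5 kcal/mol, is more than half of the median's 2.8 kcal/mol: the rule tells which way the reaction energy shifts rather than by how much. On this step -38.6 kcal/mol less 2.8 kcal/mol gives -41.4 kcal/mol, which is the value computed at ωB97M-V/def2-TZVP to the tenth; the rule aside, 2.8 kcal/mol separates the value at M06-2X/def2-TZVP from the value at ωB97M-V/def2-TZVP.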